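`CO[C:2]1=[CH:4]C[CH:8]=[CH:5]1.N#C[C:1]#[CH:9]`

Let me find the ring of atoms in which the bonds change. I walk it: C1, C9, C4, C2, C5, C8, and back to C1. Six reacting atoms, and at the saddle point they close into a ring of six.

Now the molecules. The diene is `CO[C:2]1=[CH:4]C[CH:8]=[CH:5]1`. It is a five-membered carbocycle with a methoxy group on C2. C4 and C8 are the ends of the diene, and one methylene carbon ties them to each other. The other partner is `N#C[C:1]#[CH:9]`, an alkyne. C1 bears the cyano group. C9 bears a hydrogen.

What has to happen? C4-C9 forms. C8-C1 forms. Inside the diene, C4-C2 drops to a single bond and C5-C8 drops to a single bond. C2-C5 rises to a double bond. The alkyne bond C9-C1 is drawn triple at the start and double at the end. The product is `CO[C:2]1=[CH:5][C@H:8]2C[C@@H:4]1[CH:9]=[C:1]2C#N`, a bicycle in which the methylene carbon bridges C4 and C8. I note the pairing: the carbon with the cyano group goes to C8, and the methoxy carbon C2 stands next to C4.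

That is the step. I commit to it and turn to the energy.

The saddle point and the minima on both sides were optimised at B3LYP-D3(BJ)/def2-SVP. Every other level named below is a single point on those geometries. One convention to begin with: what follows is electronic energy at B3LYP-D3(BJ)/def2-SVP in the gas phase wherever nothing else is named, with each barrier counted from the separated molecules.

My questions are plain. How high is the barrier at the geometry's own level? What does each of the three other levels do to that number? Which way, and by how much?

I take the shifts one at a time, and I begin with the other basis set under the same name. For this saddle point, in electronic energy in the gas phase, the change from B3LYP-D3(BJ)/def2-SVP to B3LYP-D3(BJ)/6-31G(d)//B3LYP-D3(BJ)/def2-SVP lowers the barrier, counted from the separated molecules, by 1.5 kcal/mol.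

Next a different level altogether. Here, in electronic energy in the gas phase, the change from B3LYP-D3(BJ)/def2-SVP to M06-2X/6-311+G(d,p)//B3LYP-D3(BJ)/def2-SVP raises the barrier, counted from the separated molecules, by 5.4 kcal/mol.

Then the remaining one, where in electronic energy in the gas phase, the change from B3LYP-D3(BJ)/def2-SVP to PBE0-D3(BJ)/def2-TZVP//B3LYP-D3(BJ)/def2-SVP moves the barrier, counted from the separated molecules, by 0.2 kcal/mol, which counts as about the same.

Now the barriers themselves. As the calculation has it, with the saddle point and the minima on both sides kept as optimised at B3LYP-D3(BJ)/def2-SVP, the barrier in electronic energy above the separated molecules in the gas phase comes to 9.2 kcal/mol at B3LYP-D3(BJ)/def2-SVP, 7.8 kcal/mol at B3LYP-D3(BJ)/6-31G(d), 14.6 kcal/mol at M06-2X/6-311+G(d,p) and 9.0 kcal/mol at PBE0-D3(BJ)/def2-TZVP.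

What about the reaction energy, product against the two separate reactants? I go through the levels in the same sequence. At the geometry's own level the step has a -39.8 kcal/mol reaction energy in electronic energy between the separate, relaxed molecules of the two sides at B3LYP-D3(BJ)/def2-SVP in the gas phase. The second value is a -41.2 kcal/mol reaction energy in electronic energy between the separate, relaxed molecules of the two sides at B3LYP-D3(BJ)/6-31G(d)//B3LYP-D3(BJ)/def2-SVP in the gas phase. Then comes a -39.1 kcal/mol reaction energy in electronic energy between the separate, relaxed molecules of the two sides at M06-2X/6-311+G(d,p)//B3LYP-D3(BJ)/def2-SVP in the gas phase. The list closes with a -45.4 kcal/mol reaction energy in electronic energy between the separate, relaxed molecules of the two sides at PBE0-D3(BJ)/def2-TZVP//B3LYP-D3(BJ)/def2-SVP in the gas phase.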